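How close must the end nitrogen of a diazo group come to a methylene carbon before a ring can shut?

The step as drawn is `COC[C:4]([C:9](C)=[CH2:1])=[N+:6]=[N-:5]>>COC[C:4]1=[C:9](C)[CH2:1][N:5]=[N:6]1`. The step drawn here, read from left to right, is a 1,5-electrocyclisation of a vinyldiazo compound to a 3H-pyrazole.

Which bonds have to change? The drawing has a single new bond: C1-N5 forms, joining the two ends of the chain. C1-C9 and C4-N6 drop to single bonds, and C9-C4 rises to a double bond. N6-N5 is drawn double on both sides. The product holds a five-membered ring.

What sits on the reacting atoms? C1 is a plain methylene end with two hydrogens. C9 carries a methyl group, and C4 carries the methoxymethyl group along with the diazo nitrogens. N5 bears the formal negative charge in the reactant, and N6 the formal positive one.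

So how near are the two ends at the saddle point? The optimised structure has a C1-N5 distance of 2.19 Å at the transition state, on the way to a C1-N5 distance of 1.47 Å at the product end of the path.

How far has each bond travelled by then? Here, by bond order is meant the Wiberg bond order in the IAO basis, by charge the IAO charge, at B3LYP-D3(BJ)/def2-SVP. Along the chain, the saddle point shows a C1-N5 bond order of 0.45 at the transition state, a C1-C9 bond order of 1.43 and a C9-C4 bond order of 1.36. C1-N5 stands at 40% of its change in bond order. What becomes of the link between the two nitrogens, drawn alike at both ends? Its value is an N6-N5 bond order of 2.09.

Does charge pass between the two ends as they meet? On the carbon side the calculation has a charge of -0.34 e on C1 at the reactant end of the path and a charge of -0.34 e on C1 at the transition state. On the nitrogen side stand a charge of -0.13 e on N5 at the reactant end of the path and a charge of -0.10 e on N5 at the transition state.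

Where on the path does this structure lie? The path runs in one stage, and this is a central transition state.

How high is the climb to it? Unless something else is named, an energy here is an enthalpy at ωB97X-D/def2-TZVP on geometries from B3LYP-D3(BJ)/def2-SVP in the gas phase and a barrier is counted from the reactant at its lowest located minimum. The calculation arrives at a 25.8 kcal/mol barrier at ωB97X-D/def2-TZVP//B3LYP-D3(BJ)/def2-SVP in the gas phase, in enthalpy, above the reactant at its lowest located minimum.

Does a surrounding medium shift that climb? The barrier, counted from the reactant at its lowest located minimum, moves by 0.9 kcal/mol on the way from the gas phase into the SMD (solvation model based on density) continuum model of acetonitrile, at B3LYP-D3(BJ)/def2-SVP, in electronic energy: the two values count as about the same.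

Where does the step end, once the ring is closed? The balance of the whole step is a -12.2 kcal/mol reaction energy at ωB97X-D/def2-TZVP//B3LYP-D3(BJ)/def2-SVP in the gas phase, in enthalpy, between the reactant and the product, each at its lowest located minimum.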